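We start from the bonds in `CC(=O)O/[CH:8]=[CH:7]/[CH:3]=[CH2:5].Clc1ccccc1[CH:6]=[O:2]>>CC(=O)O[C@H:8]1[CH:7]=[CH:3][CH2:5][C@H:6](c2ccccc2Cl)[O:2]1`: C5-C6 and C8-O2 are the two that form. C5 is the methylene end of the chain and C6 is the aldehyde carbon, while C8 carries the acetoxy group and O2 is the aldehyde oxygen. Nothing breaks outright in the drawing. In the same step C6-O2 drops to a single bond, C7-C8 drops to a single bond, C5-C3 drops to a single bond, and C3-C7 rises to a double bond. Walking round the product, we go from O2 to C8, C7, C3, C5, C6 and back to O2, so the drawn ring has six atoms. C6 keeps its chlorophenyl group, and C8 keeps its acetoxy group. The step drawn here, read from left to right, is a hetero-Diels-Alder reaction of a diene with a heterodienophile.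

The calculation locates the saddle point and the minima on both sides at B3LYP-D3(BJ)/def2-SVP in the gas phase. At that saddle point the reacting atoms form a ring of six atoms, and the shape is exo. Every other level on our board is a single point on those geometries. So how high is this saddle point above the two molecules we started from? How far does that height differ from one level to the next? And where does the product stand against the reactants at each of them? We keep the order that the names suggest, one functional after another and one basis set after another.

What follows is electronic energy at B3LYP-D3(BJ)/def2-SVP in the gas phase, with each barrier counted from the separated molecules, wherever nothing else is named. We now write the heights of the saddle point in one column. One set of structures, the saddle point and the minima on both sides as optimised at B3LYP-D3(BJ)/def2-SVP, gives a barrier in electronic energy above the separated molecules in the gas phase of 13.8 kcal/mol at B3LYP-D3(BJ)/def2-SVP, 24.1 kcal/mol at B3LYP/def2-SVP, 18.3 kcal/mol at B3LYP-D3(BJ)/def2-TZVP, 15.6 kcal/mol at M06-2X/6-31G(d), 17.2 kcal/mol at ωB97X-D/def2-SVP and 21.3 kcal/mol at ωB97X-D/def2-TZVP.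

Now the reaction energies, product against reactants. The list opens with a -28.9 kcal/mol reaction energy at B3LYP-D3(BJ)/def2-SVP in the gas phase, in electronic energy, between the separate, relaxed molecules of the two sides, and beside it we write a -20.8 kcal/mol reaction energy at B3LYP/def2-SVP//B3LYP-D3(BJ)/def2-SVP in the gas phase, in electronic energy, between the separate, relaxed molecules of the two sides. Next on the board stands a -22.3 kcal/mol reaction energy at B3LYP-D3(BJ)/def2-TZVP//B3LYP-D3(BJ)/def2-SVP in the gas phase, in electronic energy, between the separate, relaxed molecules of the two sides. We add a -35.9 kcal/mol reaction energy at M06-2X/6-31G(d)//B3LYP-D3(BJ)/def2-SVP in the gas phase, in electronic energy, between the separate, relaxed molecules of the two sides to the column. The last two entries are a -35.3 kcal/mol reaction energy at ωB97X-D/def2-SVP//B3LYP-D3(BJ)/def2-SVP in the gas phase, in electronic energy, between the separate, relaxed molecules of the two sides and a -29.1 kcal/mol reaction energy at ωB97X-D/def2-TZVP//B3LYP-D3(BJ)/def2-SVP in the gas phase, in electronic energy, between the separate, relaxed molecules of the two sides.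

We return to the barriers and set each level against the geometry's own, in the same order. With the basis set kept, in electronic energy in the gas phase, the change from B3LYP-D3(BJ)/def2-SVP to B3LYP/def2-SVP//B3LYP-D3(BJ)/def2-SVP raises the barrier, counted from the separated molecules, by 10.3 kcal/mol. With the basis set alone changed, in electronic energy in the gas phase, the change from B3LYP-D3(BJ)/def2-SVP to B3LYP-D3(BJ)/def2-TZVP//B3LYP-D3(BJ)/def2-SVP raises the barrier, counted from the separated molecules, by 4.5 kcal/mol. Next on the board, in electronic energy in the gas phase, the change from B3LYP-D3(BJ)/def2-SVP to M06-2X/6-31G(d)//B3LYP-D3(BJ)/def2-SVP raises the barrier, counted from the separated molecules, by 1.8 kcal/mol. Back on the basis set of the geometry's level, in electronic energy in the gas phase, the change from B3LYP-D3(BJ)/def2-SVP to ωB97X-D/def2-SVP//B3LYP-D3(BJ)/def2-SVP raises the barrier, counted from the separated molecules, by 3.4 kcal/mol. Last on the board, in electronic energy in the gas phase, the change from B3LYP-D3(BJ)/def2-SVP to ωB97X-D/def2-TZVP//B3LYP-D3(BJ)/def2-SVP raises the barrier, counted from the separated molecules, by 7.5 kcal/mol.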